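`CC(C)C[C-:8]([CH:9]=[CH2:2])[N+:4]#[C:1]C>>CC(C)C[C:8]1=[CH:9][CH2:2][C:1](C)=[N:4]1`

`CO[C-:8]([CH:9]=[CH2:2])[N+:4]#[C:1]C>>CO[C:8]1=[CH:9][CH2:2][C:1](C)=[N:4]1`

As drawn, from left to right, either reaction is a 1,5-electrocyclisation of a C-vinyl nitrile ylide.

Same in both members: an open chain of five atoms, running C2, C9, C8, N4, C1. C2 is the methylene end of the C9-C2 double bond. C8 carries the formal negative charge and N4 the formal positive charge. N4 is triple-bonded to C1, and C1 holds a methyl group. The two ends of the chain join: C1-C2 forms, it is the one new bond, and nothing breaks. C9-C2 drops to a single bond and C8-C9 rises to a double bond. The triple bond at N4 is drawn as a double bond in the product, and the formal charges are gone there.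

The changed group sits on C8. The isobutyl member has its isobutyl group there, joined through a methylene carbon; the methoxy member has its methoxy group there, joined through oxygen. C8 is the middle atom of the chain, two bonds from C1 by way of N4 and two bonds from C2 by way of C9, so the group stands on neither end of the new bond. Each product is a neutral five-membered ring with one nitrogen, made up of C1, C2, C9, C8 and N4.

Both members' barriers are counted from the reactant at its lowest located minimum; two barriers that lie 1.0 kcal/mol or less apart count as too close to call; electronic energy and the level B3LYP-D3(BJ)/def2-SVP apply to every barrier here; the energies in both media rest on the geometries optimised in the gas phase. In the gas phase, the isobutyl member has a barrier of 13.0 kcal/mol and the methoxy member one of 10.1 kcal/mol; between the two lies a gap of 2.9 kcal/mol, the methoxy member being the lower. In a conductor-like polarizable continuum model of acetonitrile the barrier is 12.4 kcal/mol for the isobutyl member and 9.9 kcal/mol for the methoxy member: the methoxy member has the lower barrier, by 2.5 kcal/mol. Between the gas phase and the conductor-like model of acetonitrile the two barriers move by -0.6 kcal/mol (the isobutyl member) and -0.2 kcal/mol (the methoxy member); the gap between the two, counted as the methoxy member's barrier less the isobutyl member's, changes from -2.9 kcal/mol to -2.5 kcal/mol, by 0.4 kcal/mol. Among 117 counted pairs that 104 reactions of the class form, a single barrier moves by a median of 0.3 kcal/mol, the gap of a pair by a median of 0.3 kcal/mol, signs left aside; eight of ten gaps stay within 0.5 kcal/mol; the order that is called in the gas phase, in 58 pairs, stands in the conductor-like model of acetonitrile in 49, is turned round in none and is too close to call in 9; this pair is among those counted. Where a further pair of the class comes in, the gap in the conductor-like model of acetonitrile is usually found within 0.5 kcal/mol of the gap in the gas phase; a barrier's own median move, 0.3 kcal/mol, does not exceed a gap's 0.3 kcal/mol; how true the continuum model is lies outside these numbers. This pair's own move of the gap, 0.4 kcal/mol, lies within the 0.5 kcal/mol that covers eight cases of ten; the order of the two holds, with the methoxy member the lower in the gas phase as in the conductor-like model of acetonitrile.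

How often such an estimate holds was counted on some computed cases of the class; for further cases it may hold less often.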